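The bonds to be made and broken stand in the labelled reaction `COc1ccccc1[CH2:5][CH2:3][O:7][C:1](SC)=[S:2]>>COc1ccccc1[CH:5]=[CH2:3].CS[C:1](=[O:7])[SH:2]`: H5-S2 forms, while H5-C5 and C3-O7 break. The step drawn here, read from left to right, is a Chugaev elimination.

The reactant, `COc1ccccc1[CH2:5][CH2:3][O:7][C:1](=[S:2])SC`, is a single molecule. Its benzene ring carries a methoxy group and, on the neighbouring ring carbon, a chain of two carbons, C5 and C3. C5 is the carbon bonded to the ring; besides C3 it bears two hydrogens, of which H5 is the one that moves. C3 is a methylene carbon bonded to O7. O7 links this chain to C1, the central carbon of a dithiocarbonate group, and C1 also holds S2 by a double bond and a methylsulfanyl group by a single bond.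

The product side has two molecules. One is `[CH2:3]=[CH:5]c1ccccc1OC`, a styrene whose vinyl group is made up of C5 and C3, with the methoxy group on the ring carbon next to it. The other is `CS[C:1](=[O:7])[SH:2]`, in which C1 bears O7, S2 and the methylsulfanyl group. H5 passes from C5 to S2, which is a thiol sulfur on the product side. C5-C3 rises to a double bond. O7-C1 rises to a double bond, and C1-S2 drops to a single bond. At the transition state, the reacting atoms H5, S2, C1, O7, C3 and C5 form a ring of six atoms.

Reaction energies are differences between the separate, relaxed molecules of the two sides; electronic energies in the gas phase are used throughout; both levels are run on one set of geometries, from B3LYP-D3(BJ)/def2-SVP. At B3LYP-D3(BJ)/def2-SVP this step's reaction energy is 15.2 kcal/mol; at B3LYP-D3(BJ)/def2-TZVP it is 9.4 kcal/mol; the shift is -5.8 kcal/mol. Within the class, over 148 counted steps, the shift has its median at -5.9 kcal/mol; -7.3 kcal/mol to -5.0 kcal/mol holds eight of ten; this step is among those counted and lies inside that span. For a further step in this class, take 5.9 kcal/mol off its reaction energy at B3LYP-D3(BJ)/def2-SVP to estimate the one at B3LYP-D3(BJ)/def2-TZVP, allowing 1.4 kcal/mol (how far that span reaches from its median); that margin is on the change of level alone. Applied to this step, the rule turns 15.2 kcal/mol into 9.3 kcal/mol (less 5.9 kcal/mol); at B3LYP-D3(BJ)/def2-TZVP the calculation gives 9.4 kcal/mol, a gap of 0.1 kcal/mol, inside the margin.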